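`C[N+:3]([C-:2](c1ccc(F)cc1)[CH:8]=[CH2:7])=[CH2:9]`

N3 carries a methyl group and a methylene end, C9, to which it is drawn with a double bond, and it bears the formal plus charge. Its other neighbour, C2, bears the formal minus charge, a fluorophenyl group and a vinyl group, whose inner carbon is C8 and whose outer methylene end is C7. The reaction as drawn is `C[N+:3]([C-:2](c1ccc(F)cc1)[CH:8]=[CH2:7])=[CH2:9]>>C[N:3]1[C:2](c2ccc(F)cc2)=[CH:8][CH2:7][CH2:9]1`.

C9-C7 forms. In the same step, C2-C8 rises to a double bond, while N3-C9 and C8-C7 each drop to a single bond. The product has a five-membered ring that holds the nitrogen. The step drawn here, read from left to right, is a 1,5-electrocyclisation of a C-vinyl azomethine ylide.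

How high is the barrier of this saddle point? The level is ωB97M-V/def2-TZVP//B3LYP-D3(BJ)/def2-SVP in the gas phase and the energies are given in electronic energy, unless something else is named; a barrier is counted from the reactant at its lowest located minimum. The step has a barrier in electronic energy above the reactant at its lowest located minimum at ωB97M-V/def2-TZVP//B3LYP-D3(BJ)/def2-SVP in the gas phase that comes to 9.0 kcal/mol.

Does that number move with the kind of energy? Zero-point energy is the next term, and the step has a barrier in electronic energy with zero-point energy above the reactant at its lowest located minimum at ωB97M-V/def2-TZVP//B3LYP-D3(BJ)/def2-SVP in the gas phase that comes to 8.7 kcal/mol. Enthalpy brings a barrier in enthalpy above the reactant at its lowest located minimum at ωB97M-V/def2-TZVP//B3LYP-D3(BJ)/def2-SVP in the gas phase that comes to 8.3 kcal/mol. Free energy brings a barrier in free energy (harmonic, 1 atm) above the reactant at its lowest located minimum at ωB97M-V/def2-TZVP//B3LYP-D3(BJ)/def2-SVP in the gas phase that comes to 8.8 kcal/mol. The treatment of the low modes comes next, with a barrier in free energy (low modes after Grimme, 1 atm) above the reactant at its lowest located minimum at ωB97M-V/def2-TZVP//B3LYP-D3(BJ)/def2-SVP in the gas phase that comes to 9.0 kcal/mol.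

What does the standard state do? The standard state of a free energy is the fixed pressure or concentration of each species to which that free energy is referred. The second standard state carries a barrier in free energy (harmonic, 1 M) above the reactant at its lowest located minimum at ωB97M-V/def2-TZVP//B3LYP-D3(BJ)/def2-SVP in the gas phase that comes to 8.8 kcal/mol. With the low-mode treatment, it carries a barrier in free energy (low modes after Grimme, 1 M) above the reactant at its lowest located minimum at ωB97M-V/def2-TZVP//B3LYP-D3(BJ)/def2-SVP in the gas phase that comes to 9.0 kcal/mol.

What do other levels give on the same structures? On the geometries optimised at B3LYP-D3(BJ)/def2-SVP, the saddle point's and those of the minima on both sides, the barrier in electronic energy above the reactant at its lowest located minimum in the gas phase comes to 10.6 kcal/mol at B3LYP-D3(BJ)/def2-SVP, 10.8 kcal/mol at M06-2X/6-311+G(d,p), 9.9 kcal/mol at PBE0-D3(BJ)/def2-TZVP, 10.2 kcal/mol at ωB97X-D/def2-TZVP and 9.0 kcal/mol at ωB97M-V/def2-TZVP.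

How far does each level stand from the one that made the geometries? Set against B3LYP-D3(BJ)/def2-SVP, M06-2X/6-311+G(d,p)//B3LYP-D3(BJ)/def2-SVP moves the barrier, counted from the reactant at its lowest located minimum, by 0.2 kcal/mol, which counts as about the same, both in electronic energy in the gas phase. In the same comparison, set against B3LYP-D3(BJ)/def2-SVP, PBE0-D3(BJ)/def2-TZVP//B3LYP-D3(BJ)/def2-SVP moves the barrier, counted from the reactant at its lowest located minimum, by 0.7 kcal/mol, which counts as about the same, both in electronic energy in the gas phase. Likewise, set against B3LYP-D3(BJ)/def2-SVP, ωB97X-D/def2-TZVP//B3LYP-D3(BJ)/def2-SVP moves the barrier, counted from the reactant at its lowest located minimum, by 0.4 kcal/mol, which counts as about the same, both in electronic energy in the gas phase.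

Where does the step lead? The step has a reaction energy in electronic energy between the minima at the two ends of the path at B3LYP-D3(BJ)/def2-SVP in the gas phase that comes to -41.3 kcal/mol. It also has a reaction energy in electronic energy between the minima at the two ends of the path at ωB97M-V/def2-TZVP//B3LYP-D3(BJ)/def2-SVP in the gas phase that comes to -48.8 kcal/mol.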